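`C[C:9]([CH:7]=[CH2:2])=[CH2:4].O=C1C=C(F)C(=O)[CH:8]=[CH:3]1>>C[C:9]1=[CH:7][CH2:2][C@H:3]2C(=O)C=C(F)C(=O)[C@H:8]2[CH2:4]1`

`CO[C:9]([CH:7]=[CH2:2])=[CH2:4].O=C1C=C(F)C(=O)[CH:8]=[CH:3]1>>CO[C:9]1=[CH:7][CH2:2][C@H:3]2C(=O)C=C(F)C(=O)[C@H:8]2[CH2:4]1`

Read from left to right, both reactions drawn here are of one class: each is a Diels-Alder reaction.

The single change between the two structures stands on C9, which carries a methyl group in the methyl member and a methoxy group, bound through its oxygen, in the methoxy member. In the methyl member the diene is isoprene; in the methoxy member it is a butadiene with the methoxy group on the same inner carbon. Each diene is the chain C2, C7, C9, C4, with C2 and C4 as its terminal methylene carbons. The partner in both reactions is one fluorinated para-benzoquinone, a six-membered ring with two carbonyl groups. Its fluorine sits on one ring double bond; the other ring double bond, C3-C8, has one hydrogen on each carbon and is the one that reacts. Two bonds form in each reaction, C2-C3 and C4-C8, and no bond breaks. C2-C7 drops to a single bond, C9-C4 drops to a single bond, C3-C8 drops to a single bond, and C7-C9 rises to a double bond. C9 is an end of neither new bond. It is directly bonded to C4, so the changed group sits next to a carbon that forms a new bond. Each product is bicyclic: a new six-membered ring of C2, C3, C8, C4, C9 and C7 shares C3 and C8 with the former quinone ring, which keeps both carbonyl groups and the fluorine-bearing double bond. The new ring holds one double bond, C7-C9, with the methyl or methoxy group on C9.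

For either member a barrier is the height above the separated molecules; both kinds of energy are computed on one set of geometries, optimised at B3LYP-D3(BJ)/def2-SVP, with the harmonic frequencies from there; the barriers are given at B3LYP-D3(BJ)/def2-SVP, in the gas phase, all of them; at 1.0 kcal/mol or less a gap counts as too close to call; the free energies are for 298.15 K, each molecule taken as an ideal gas at 1 atm; the free energy, unlike the electronic energy, counts that two separate molecules give up free motion to reach one saddle point. Each member's transition state is the exo one; the endo paths are not compared here. The barriers in electronic energy are 9.3 kcal/mol for the methyl member and 9.8 kcal/mol for the methoxy member; at 0.5 kcal/mol apart the two are too close to call. In free energy the barrier is 23.3 kcal/mol for the methyl member and 24.6 kcal/mol for the methoxy member; the methyl member's is the lower by 1.3 kcal/mol. With the change of the kind of energy the methyl member's barrier moves by +14.0 kcal/mol and the methoxy member's by +14.8 kcal/mol; taken as the methoxy member's barrier less the methyl member's, the gap is +0.5 kcal/mol in electronic energy and +1.3 kcal/mol in free energy, a move of 0.8 kcal/mol. Among 3,505 counted pairs that 3,749 reactions of the class form, a barrier's move has a median size of 15.0 kcal/mol, a gap's move one of 0.3 kcal/mol, and eight of ten gaps move by no more than 0.7 kcal/mol; 2,051 of the pairs have a gap that is called in electronic energy: in free energy the order is kept in 1,832 of these, turned round in 1 and too close to call in 218; the count takes in this pair too. For a further pair of this class, the gap in electronic energy carries over to free energy as it is, within 0.7 kcal/mol in eight cases of ten; a barrier by itself moves by 15.0 kcal/mol in the median, at least twice as far as a gap (0.3 kcal/mol); what is counted is what the change of the kind of energy does to a pair's gap, not the error of the harmonic treatment. With 0.8 kcal/mol, the move of this pair's gap lies beyond the allowance of 0.7 kcal/mol; and an order that cannot be called in electronic energy is called in free energy: the lower barrier is the methyl member's.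

How often such an estimate holds was counted on some computed cases of the class; for further cases it may hold less often.

With the geometries unchanged, a better level, ωB97M-V/def2-TZVP, gives electronic barriers of 16.0 kcal/mol for the methyl member and 16.8 kcal/mol for the methoxy member.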